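At the reactant end of the path, before any bond has started to change, two separate molecules are present. The step as drawn is `[CH:8]#[N+:3][CH2-:7].CS(=O)(=O)/[N:2]=[CH:9]/C>>CS(=O)(=O)[N:2]1[CH2:7][N:3]=[CH:8][C@H:9]1C`. The step drawn here, read from left to right, is a 1,3-dipolar cycloaddition of a nitrile ylide to an imine.

The nitrile ylide `[CH:8]#[N+:3][CH2-:7]` is a chain of three heavy atoms. Its terminal carbon C8 carries one hydrogen and is joined by a triple bond to N3, the central nitrogen, which bears the formal positive charge. The other end, C7, is a methylene carbon with two hydrogens. It bears the formal negative charge and is joined to N3 by a single bond as drawn. The imine `CS(=O)(=O)/[N:2]=[CH:9]/C` has a double bond between N2 and C9. N2 bears a methanesulfonyl group, attached through sulfur, and that sulfur also holds two oxo oxygens and a methyl group. C9 bears a methyl group and one hydrogen.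

Two bonds form in this step, and each joins an end of the ylide to an end of the imine. C8-C9 is a new bond between the terminal carbon of the ylide and the imine carbon. C7-N2 is a new bond between the methylene carbon and the nitrogen that bears the methanesulfonyl group. C9-N2 drops to a single bond. N3-C7 is drawn as a single bond on both sides of the reaction. No bond is drawn as breaking.

The product `CS(=O)(=O)[N:2]1[CH2:7][N:3]=[CH:8][C@H:9]1C` holds a five-membered ring. Going round that ring, the atoms are N2, C7, N3, C8 and C9. In the product N3 is joined to C8 by a double bond, and C8 still carries its one hydrogen. C7 is a methylene group between the two ring nitrogens. C9 stands between C8 and N2, carries its methyl group and its hydrogen, and is drawn as a stereocentre. The product as drawn bears no formal charges. Of the four atoms joined by the new bonds, two carry a group beyond hydrogen: N2 the methanesulfonyl group and C9 the methyl group. C7 and C8 carry hydrogens alone.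

Counted from the complex of the two partners, the energies are electronic, at B3LYP-D3(BJ)/def2-SVP in the gas phase; how far a bond has come is measured by the share made of its change in Wiberg bond order from end to end of the path. The step has a barrier of 3.5 kcal/mol and a reaction energy of -53.9 kcal/mol. At the saddle point C8-C9 measures 2.20 Å (bond order 0.32) and C7-N2 measures 2.87 Å (bond order 0.09). On the mean the two forming bonds have come 19% of their way at the saddle point; the 31 steps of its class computed alike show a median of 26%, eight of ten between 25% and 27%: this step lies under the lower end of that span. Up to a reaction energy of -57.1 kcal/mol, their median, these steps make up the more downhill half, with saddle points at a median of 26%; the other half at 27%: within a point of each other: in this class the two halves do not part; this step is of the less downhill half. Taken class by class, 154 classes computed alike: the classes' saddle points lie at a median of 26% in the third with the most downhill median reaction energies (-108.0 kcal/mol to -35.0 kcal/mol), 39% in the middle third, 51% in the third at the uphill end (-10.0 kcal/mol to +38.3 kcal/mol); this step's class, at -57.1 kcal/mol, belongs to the first third; for related steps textbooks know this direction, the more downhill the earlier the saddle point, as the Hammond postulate. In this step's class the bonds have come within one point of the class's median in eight of ten or more of the steps: so much to allow for on a next step of the class.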